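`Cc1ccc(/[N:9]=[CH:2]/[C:4](C)=[N+:1]=[N-:7])cc1`

No bond has to be broken here, and one has to be made: N9-N7. The reaction as drawn is `Cc1ccc(/[N:9]=[CH:2]/[C:4](C)=[N+:1]=[N-:7])cc1>>Cc1ccc(-[n:9]2[cH:2][c:4](C)[n:1][n:7]2)cc1`. The step drawn here, read from left to right, is a ring closure of an alpha-diazoimine to a 1,2,3-triazole.

The reactant, `C[C:4](/[CH:2]=[N:9]/c1ccc(C)cc1)=[N+:1]=[N-:7]`, is an open chain of five atoms carried on a para-tolyl group. The tolyl ring is bonded to N9, the imine nitrogen. N9 is drawn with a double bond to C2, and C2 carries one hydrogen. C2 is joined by a drawn single bond to C4. C4 carries a methyl group and is also the carbon of the diazo group, which runs from C4 through N1 to N7. As drawn, N1 has the formal plus charge and N7 the formal minus charge, so the molecule is neutral overall. N7 is the end atom of the diazo group and has no substituent. The two ends of the chain, N9 and N7, are not bonded to each other in the reactant.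

The one bond that forms is N9-N7, between the imine nitrogen and the end nitrogen of the diazo group. No atom leaves, and no bond is drawn as breaking: the product, `Cc1ccc(-[n:9]2[cH:2][c:4](C)[n:1][n:7]2)cc1`, is an isomer of the reactant. What is new in it is the five-membered triazole ring closed by N9-N7, with C2-C4, N9-C2, C4-N1 and N1-N7 now all drawn as ring bonds. N9 bears the tolyl group, C2 its hydrogen and C4 its methyl group, while N1 and N7 bear no substituent, and the formal charges are gone.

Counted from the minimum at the reactant end of the path: electronic energies, gas phase, geometries from B3LYP-D3(BJ)/def2-SVP throughout. -2.2 kcal/mol: by so much this step's barrier moves from M06-2X/def2-TZVP, 11.0 kcal/mol, to ωB97M-V/def2-TZVP, 8.8 kcal/mol. For that change the class's median is -2.2 kcal/mol over 31 steps computed alike; eight of ten lie between -2.3 kcal/mol and -2.2 kcal/mol; this step lies at the upper edge of that span. In eight of ten or more of these steps the class's median, added to the barrier at M06-2X/def2-TZVP, gave the barrier at ωB97M-V/def2-TZVP to within 0.1 kcal/mol: on a next step of the class computed alike allow for that much. For this step too the sum came within the allowance: 8.8 kcal/mol, 0.0 kcal/mol from its barrier at ωB97M-V/def2-TZVP; without the median added the miss is 2.2 kcal/mol; this step is itself among the 31 steps counted.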